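The forecaster thought first of a rearrangement in which nothing from outside takes part. We have the reaction on the board as `N#C[CH:5]([C:7]#[N:6])[NH:4][CH3:9]>>N#C[CH:5]=[C:7]=[N:6][CH2:9][NH2:4]`, and we can read the bookkeeping off the drawing ourselves. The reactant `[CH3:9][NH:4][CH:5](C#N)[C:7]#[N:6]` is an amine whose nitrogen N4 carries a methyl group, with carbon C9, and the carbon C5, which bears two cyano groups. In the product `N#C[CH:5]=[C:7]=[N:6][CH2:9][NH2:4]` the former H9 sits on N4, and C9 is bonded to the former nitrile nitrogen N6. Four bonds change as drawn. N4-H9 forms and C9-N6 forms. C9-H9 breaks and N4-C5 breaks. The reacting atoms C9, H9, N4, C5, C7 and N6 form a ring of six atoms at the transition state.

Now the forecast, told as its own. The forecaster reasoned that gathering these six atoms into a ring-like array would cost a great deal of organisation. It reasoned that the two cyano groups should help only to a small degree, by spreading the carbanion-like character that it expected to develop at C5. In the forecaster's view the nitrile nitrogen would be a weak nucleophile, and the methyl group would be a poor giver of hydrogen to an amine nitrogen that is itself asked to leave carbon. From these points the forecaster concluded that the barrier should be high. The forecaster judged that the product should lie well above the reactant, so it expected a transition state that looks like the product. It pictured the hydrogen well across toward N4, with the nitrogen-hydrogen distance stretched beyond a normal bond. The forecaster thought that the new bond from C9 to N6 would still be long, since a weak nucleophile would be making it. Its guess for the position of the transition state was late.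

Let us put the calculation next to that.

Bond orders (Wiberg, IAO basis) and IAO charges are ours, at B3LYP-D3(BJ)/def2-SVP on the geometries of the data set of Grambow, Pattanaik and Green, as is any energy named at that level. The saddle point and the energies at ωB97X-D3/def2-TZVP are that set's own: electronic energies in the gas phase, each side as the set optimised it. The set checked that the motion of the imaginary mode fits the bonds that change, and it reports no path followed down from the saddle point.

We begin with the geometry of the saddle point. The calculation gives N4-H9 at 1.24 Å and C9-N6 at 2.45 Å and C9-H9 at 1.32 Å and N4-C5 at 2.23 Å at the transition state. For scale on the two breaking bonds, it gives C9-H9 at 1.10 Å in the reactant and N4-C5 at 1.44 Å. For the two forming bonds we set beside them N4-H9 at 1.01 Å in the product and C9-N6 at 1.46 Å.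

Next we ask how far each bond has changed in bond order. On the hydrogen's two bonds: N4-H9 stands at 47% of its change in bond order at the transition state, and C9-H9 stands at 56% of its change in bond order. On the two bonds between heavy atoms: N4-C5 stands at 69% of its change in bond order, and C9-N6 stands at 17% of its change in bond order. Comparing the two forming bonds, N4-H9 is further along than C9-N6 at the transition state. On average the four forming and breaking bonds stand at 48% of their change in bond order at the transition state.

The charges show where the electrons sit. At C5 the calculation gives C5 with a charge of -0.04 e in the reactant and C5 with a charge of -0.29 e at the transition state. For the hydrogen it gives H9 with a charge of 0.12 e in the reactant and H9 with a charge of 0.29 e at the transition state.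

Then the energies. The calculation gives a barrier above the reactant that comes to 89.5 kcal/mol. Between the two sides it gives an 8.1 kcal/mol reaction energy. For the way back it gives an 81.5 kcal/mol reverse barrier above the product.

Now the verdicts, item by item. On the height: the blind forecast of 62.0 kcal/mol for the barrier came out 27.5 kcal/mol too low. On the hydrogen's new bond: the blind forecast of 1.35 Å for N4-H9 at the transition state came out 0.11 Å too long, which counts as a hit. On the new bond at the methyl carbon: the forecast of 2.05 Å for C9-N6 came out 0.40 Å too short. On the position of the saddle point: the blind forecast that the transition state would be late does not hold: this is a central transition state.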